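Student: If I quote a barrier for this hydrogen transfer, how far does the number depend on the level that I name with it?

Tutor: Start with the two molecules as drawn. In `C/[CH:7]=[N:1]/[H]` the nitrogen N1 carries H1, and its doubly bonded neighbour C7 carries H7 and a methyl group. In `C[C:6](C=O)=[CH2:4]` the methylene end C4 is doubly bonded to C6, and C6 bears a methyl group and an aldehyde group. The products are `C[C:7]#[N:1]` and `C[CH:6](C=O)[CH3:4]`. Reading across the arrow, two bonds break, C7-H7 and N1-H1, and two bonds form, C6-H7 and C4-H1. C7-N1, drawn double in the imine, is drawn triple in the nitrile. C6-C4 drops to a single bond. So both hydrogens leave one molecule and arrive on the two carbons of the other molecule's double bond. At the saddle point the reacting atoms N1, H1, C4, C6, H7 and C7 form a ring of six atoms.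

Now to your question. The saddle point and the minima on both sides were optimised once, and every other level is a single point on those structures. Before any energy, the convention: the level is B3LYP-D3(BJ)/def2-SVP in the gas phase and the energies are given in electronic energy, unless something else is named; a barrier is counted from the separated molecules.

How high is the barrier at each of the three levels? With the structures held in this way, the barrier in electronic energy above the separated molecules in the gas phase, always with the saddle point and the minima on both sides as optimised at B3LYP-D3(BJ)/def2-SVP, comes to 27.0 kcal/mol at B3LYP-D3(BJ)/def2-SVP, 32.3 kcal/mol at B3LYP/def2-SVP and 37.1 kcal/mol at ωB97M-V/def2-TZVP.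

What does the reaction energy come to? At the geometry's own level the calculation finds a -15.5 kcal/mol reaction energy in electronic energy between the separate, relaxed molecules of the two sides at B3LYP-D3(BJ)/def2-SVP in the gas phase. The second level yields a -15.4 kcal/mol reaction energy in electronic energy between the separate, relaxed molecules of the two sides at B3LYP/def2-SVP//B3LYP-D3(BJ)/def2-SVP in the gas phase. The third level returns a -18.1 kcal/mol reaction energy in electronic energy between the separate, relaxed molecules of the two sides at ωB97M-V/def2-TZVP//B3LYP-D3(BJ)/def2-SVP in the gas phase.

Which shifts in the barrier belong to these changes of level? For this saddle point, going from B3LYP-D3(BJ)/def2-SVP to B3LYP/def2-SVP//B3LYP-D3(BJ)/def2-SVP, in electronic energy in the gas phase, raises the barrier, counted from the separated molecules, by 5.2 kcal/mol. Likewise, going from B3LYP-D3(BJ)/def2-SVP to ωB97M-V/def2-TZVP//B3LYP-D3(BJ)/def2-SVP, in electronic energy in the gas phase, raises the barrier, counted from the separated molecules, by 10.1 kcal/mol.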